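All four paths share their starting pair and their kind of ring closure. On one side stands the diene `F[C:4]([CH:3]=[CH2:9])=[CH2:8]`: C8 and C9 are its two terminal methylene carbons, C3 and C4 its inner carbons, and the fluorine sits on C4. On the other side stands `c1coc([CH:7]=[S:2])n1`: C7 carries one hydrogen and the oxazole ring, and it is double-bonded to S2. Whichever way the pair meets, C7 and S2 each bond to one end of the diene. Two new bonds form, one carbon-carbon and one carbon-sulfur, and the drawn product has a six-membered ring holding S2, C7, C3, C4, C8 and C9. The old bonds change alike in every drawing. C7-S2 drops to a single bond. C9-C3 and C4-C8 drop to single bonds. C3-C4 rises to a double bond. The oxazole ring stays untouched, and the fluorine stays on C4.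

Now the fork, which has two layers. Layer one is which end of the diene takes which atom. In `F[C:4]([CH:3]=[CH2:9])=[CH2:8].c1coc([CH:7]=[S:2])n1>>F[C:4]1=[CH:3][CH2:9][C@H:7](c2ncco2)[S:2][CH2:8]1` the new bonds are C9-C7 and C8-S2: S2 ends up on C8, the end bonded to the fluorine-bearing C4. That pairing goes by the name sulfur near inner substituent. In `F[C:4]([CH:3]=[CH2:9])=[CH2:8].c1coc([CH:7]=[S:2])n1>>F[C:4]1=[CH:3][CH2:9][S:2][C@H:7](c2ncco2)[CH2:8]1` the new bonds are C8-C7 and C9-S2: S2 ends up on C9, and the name is sulfur opposite inner substituent. These two pairings give two different rings.

Layer two is endo or exo, and each pairing comes in both. The bonds stay the same within a pairing, and the drawn products are mirror images: `FC1=CC[C@H](c2ncco2)SC1` from the endo path and `FC1=CC[C@@H](c2ncco2)SC1` from the exo path of the near pairing, `FC1=CCS[C@H](c2ncco2)C1` and `FC1=CCS[C@@H](c2ncco2)C1` from the endo and exo paths of the opposite pairing. The hand drawn at the stereocentre C7 is arbitrary, as each path gives both enantiomers.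

A note on terms before the questions: by bond order is meant the Wiberg bond order in the IAO basis, at B3LYP-D3(BJ)/def2-SVP. Four transition states to visit, then, each with a ring of six reacting atoms. How long are the two forming bonds at each, and how far have they come? How high is each barrier? Can one path be picked out of the four? Do the two new bonds keep pace on each path?

Start with the near pairing. Its endo saddle point has C9-C7 at 2.29 Å and C8-S2 at 2.43 Å at the transition state of the endo sulfur near inner substituent path. The two forming bonds have made 35% of their change in bond order on average. Its exo saddle point has C9-C7 at 2.49 Å and C8-S2 at 2.27 Å at the transition state of the exo sulfur near inner substituent path, and the two forming bonds have made 36% of their change in bond order on average.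

On to the opposite pairing, where the labels swap ends: the carbon-carbon bond is now C8-C7 and the carbon-sulfur bond is C9-S2. Its endo saddle point has C8-C7 at 2.26 Å and C9-S2 at 2.51 Å at the transition state of the endo sulfur opposite inner substituent path. The two forming bonds have made 33% of their change in bond order on average. Its exo saddle point has C8-C7 at 2.42 Å and C9-S2 at 2.33 Å at the transition state of the exo sulfur opposite inner substituent path, and the two forming bonds have made 36% of their change in bond order on average.

Now the heights. What follows is electronic energy at ωB97M-V/def2-TZVP on geometries from B3LYP-D3(BJ)/def2-SVP in the gas phase, with each barrier counted from the separated molecules, wherever nothing else is named. In rising order of the barrier in electronic energy above the separated molecules at ωB97M-V/def2-TZVP//B3LYP-D3(BJ)/def2-SVP in the gas phase: the endo sulfur opposite inner substituent path, 8.0 kcal/mol, and the exo sulfur opposite inner substituent path, 8.3 kcal/mol, and the exo sulfur near inner substituent path, 8.7 kcal/mol, and the endo sulfur near inner substituent path, 8.9 kcal/mol, about the same. Across all four, the calculation has a range of 0.9 kcal/mol between the lowest and the highest value of the barrier in electronic energy above the separated molecules at ωB97M-V/def2-TZVP//B3LYP-D3(BJ)/def2-SVP in the gas phase in the series. The two opposite paths get a direct look. The barrier in electronic energy above the separated molecules at ωB97M-V/def2-TZVP//B3LYP-D3(BJ)/def2-SVP in the gas phase of the exo sulfur opposite inner substituent path and that of the endo sulfur opposite inner substituent path lie 0.3 kcal/mol apart, which counts as about the same. The endo sulfur opposite inner substituent path and the exo sulfur opposite inner substituent path lie too close to name a winner.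

What about the product side of each path? In rising order of the reaction energy in electronic energy between the separate, relaxed molecules of the two sides at ωB97M-V/def2-TZVP//B3LYP-D3(BJ)/def2-SVP in the gas phase: the endo sulfur opposite inner substituent path, -43.7 kcal/mol, and the exo sulfur opposite inner substituent path, -43.7 kcal/mol, and the endo sulfur near inner substituent path, -42.7 kcal/mol, and the exo sulfur near inner substituent path, -42.7 kcal/mol, about the same.

Back to the saddle points, and to the question of pace. In rising order of the synchronicity at the transition state: the exo sulfur near inner substituent path, 0.69; the exo sulfur opposite inner substituent path, 0.77; the endo sulfur near inner substituent path, 0.91; the endo sulfur opposite inner substituent path, 1.00. Now the bonds one by one. C8-C7 and C9-S2 are about equally far along at the transition state of the endo sulfur opposite inner substituent path. At the transition state of the exo sulfur opposite inner substituent path, C8-C7 is less advanced than C9-S2. At the transition state of the exo sulfur near inner substituent path, C9-C7 is less advanced than C8-S2.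

And where does each saddle point sit along its path? The transition state is early in all four paths.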